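Study note on one step: `CC(C)O[C@H:2]1[CH:1]=[CH:7][S:9]1>>CC(C)O/[CH:2]=[CH:1]/[CH:7]=[S:9]`.

The forecaster's first thought on seeing these structures was that a small ring would unfold into an open conjugated chain. As drawn, the ring has four atoms, S9, C2, C1 and C7, and its one double bond joins C1 and C7. C2 is the saturated ring carbon and carries the isopropoxy group through its oxygen. S9-C2 breaks, and no new bond forms between atoms that were apart. C1-C2 rises to a double bond. S9-C7 rises to a double bond. C7-C1 drops to a single bond. The open chain then reads from the oxygen through C2, C1 and C7 to S9, with a terminal carbon-sulfur double bond.

The step drawn here, read from left to right, is a four-electron ring opening of a 2H-thiete.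

The forecaster reasoned that the whole event would hang on how easily S9-C2 could stretch while the ends of the ring twisted to let the new double bonds develop. Two features should make that stretch easy, in the forecaster's view. The small ring should give way readily on opening, and the conjugation gained in the chain should add to that, so the step was expected to run clearly downhill and the barrier to shrink with it. The isopropoxy group was thought to be the second help. The forecaster argued that an oxygen lone pair would stabilise the partial positive character developing at C2 as the bond lengthened. It reasoned that a large, polarizable sulfur would hold its bond to carbon weakly and would accommodate the density building up on it as the thiocarbonyl formed. The forecaster concluded that the barrier would come out under that of an unsubstituted all-carbon ring of this size. It judged that S9-C2 would be clearly stretched at the saddle point, though short of an extreme stretch. It expected the transition state to stand in the middle of the path.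

Now the calculation, and the energies come first. What follows is electronic energy at PBE0-D3(BJ)/def2-TZVP on geometries from B3LYP-D3(BJ)/def2-SVP in the gas phase wherever nothing else is named, with each barrier counted from the minimum at the reactant end of the path. Between the two ends the calculation has a reaction energy in electronic energy between the minima at the two ends of the path at PBE0-D3(BJ)/def2-TZVP//B3LYP-D3(BJ)/def2-SVP in the gas phase that comes to -9.8 kcal/mol. The path runs in one stage. On the height of the climb, the barrier in electronic energy above the minimum at the reactant end of the path in the gas phase, always with the saddle point and the minima on both sides as optimised at B3LYP-D3(BJ)/def2-SVP, comes to 6.6 kcal/mol at B3LYP-D3(BJ)/def2-SVP, 11.5 kcal/mol at M06-2X/6-311+G(d,p), 12.1 kcal/mol at M06-2X/def2-TZVP, 11.9 kcal/mol at ωB97M-V/def2-TZVP and 10.0 kcal/mol at PBE0-D3(BJ)/def2-TZVP. The blind forecast of 24.0 kcal/mol for the barrier in electronic energy above the minimum at the reactant end of the path at PBE0-D3(BJ)/def2-TZVP//B3LYP-D3(BJ)/def2-SVP in the gas phase came out 14.0 kcal/mol too high.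

Next, the surrounding medium, in two continuum models for each of two media. Going from the gas phase to a conductor-like polarizable continuum model of acetonitrile at B3LYP-D3(BJ)/def2-SVP, in electronic energy, lowers the barrier, counted from the reactant at its lowest located minimum, by 2.2 kcal/mol. Going from the gas phase to the SMD (solvation model based on density) continuum model of acetonitrile at B3LYP-D3(BJ)/def2-SVP, in electronic energy, lowers the barrier, counted from the reactant at its lowest located minimum, by 2.4 kcal/mol. Going from the gas phase to a conductor-like polarizable continuum model of toluene at B3LYP-D3(BJ)/def2-SVP, in electronic energy, lowers the barrier, counted from the reactant at its lowest located minimum, by 1.1 kcal/mol. Going from the gas phase to the SMD (solvation model based on density) continuum model of toluene at B3LYP-D3(BJ)/def2-SVP, in electronic energy, lowers the barrier, counted from the reactant at its lowest located minimum, by 1.2 kcal/mol.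

Back to the structures, and to the one bond that breaks. The optimised geometries have S9-C2 at 1.96 Å at the reactant end of the path and S9-C2 at 2.45 Å at the transition state. The forecast of 2.30 Å for S9-C2 came out 0.15 Å too short, which counts as a hit.

Bond orders come next, so the definitions go here. Charges are IAO charges and bond orders are Wiberg bond orders in the IAO basis, at B3LYP-D3(BJ)/def2-SVP. The ring-opening bond comes in with an S9-C2 bond order of 0.50 at the transition state. S9-C2 stands at 50% of its change in bond order. The other three bonds carry an S9-C7 bond order of 1.30, a C1-C2 bond order of 1.16 and a C7-C1 bond order of 1.65.

So where on the path does all this sit? The blind forecast that the transition state would be central holds: the transition state is central.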